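Look at the drawing before you touch any number: `CC[C:4][O:2]C.C[SiH:1](C)C>>CC[C@@H:4]([O:2]C)[Si:1](C)(C)C`. What sits on the reacting atoms? On C4 you find O2, which carries a methyl group, and an ethyl chain. On Si1 you find three methyl groups and H1. Now follow the bonds: C4-Si1 forms, C4-H1 forms, and Si1-H1 breaks. Here is the carbene of the second member: `C[O:2][C:4]CC(F)F`. The silane stays as it was. What has been changed? The end methyl of the ethyl chain has become a difluoromethyl group. Count outward from C4 and you pass one methylene carbon before you reach that group, two bonds away from C4, on no atom that gains or loses a bond.

What should such a change do? The forecaster reasoned that the step would depend mostly on how electrophilic C4 is. The forecaster expected the methoxy oxygen to work against this in both members alike. The difluoromethyl group should pull electron density through the methylene and lower the empty orbital at C4. That carbene should then be the more electrophilic one. The forecaster concluded that the difluoromethyl member would have the lower barrier, and it guessed a gap for that.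

Barriers are counted from the complex of the two partners; unless something else is named they are given in electronic energy, in the gas phase, at ωB97M-V/def2-TZVP//B3LYP-D3(BJ)/def2-SVP. The blind forecast that the difluoromethyl member would have the lower barrier does not hold: the barrier in electronic energy above the complex of the two partners at ωB97M-V/def2-TZVP//B3LYP-D3(BJ)/def2-SVP in the gas phase for the difluoromethyl member, 7.4 kcal/mol, is higher than that for the methyl member, 5.1 kcal/mol. Going across the pair, the barrier in electronic energy above the complex of the two partners at ωB97M-V/def2-TZVP//B3LYP-D3(BJ)/def2-SVP in the gas phase of the difluoromethyl member lies 2.3 kcal/mol above that of the methyl member. As for the size of that gap, the blind forecast of 1.5 kcal/mol for the gap by which the difluoromethyl member would lie below the other, both barriers taken in electronic energy above the complex of the two partners at ωB97M-V/def2-TZVP//B3LYP-D3(BJ)/def2-SVP in the gas phase, came out 3.8 kcal/mol too large.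

What do you see at the two transition states? The change sits on the chain at C4. The bonds to ask about next are those at C4. Take the bond to hydrogen: C4-H1 at the transition state of the difluoromethyl member, 1.84 Å, is shorter than that bond at the transition state of the methyl member, 2.06 Å. Now the bond to silicon: C4-Si1 at the transition state of the difluoromethyl member, 2.34 Å, is shorter than that bond at the transition state of the methyl member, 2.44 Å. And what of the bond that breaks? Si1-H1 at the transition state of the methyl member, 1.53 Å, and that bond at the transition state of the difluoromethyl member, 1.54 Å, are about the same.

How far has each bond come? Bond orders are Wiberg bond orders in the IAO basis, at B3LYP-D3(BJ)/def2-SVP. The mean share of their change in bond order that the three forming and breaking bonds have made at the transition state of the methyl member, 20%, is smaller than that at the transition state of the difluoromethyl member, 30%. How evenly do the three bonds change? The synchronicity at the transition state of the methyl member, 0.72, is smaller than that at the transition state of the difluoromethyl member, 0.83. Now sort the bonds inside each member. At the transition state of the methyl member, C4-H1 is less advanced than C4-Si1, and at the transition state of the methyl member, Si1-H1 and C4-H1 are about equally far along. Then the other member: C4-Si1 is further along than C4-H1 at the transition state of the difluoromethyl member, and Si1-H1 and C4-H1 are about equally far along at the transition state of the difluoromethyl member. Where on the path do these points lie? The transition state is early in both members. And where does the step end? The reaction energy in electronic energy between the minima at the two ends of the path at ωB97M-V/def2-TZVP//B3LYP-D3(BJ)/def2-SVP in the gas phase for the methyl member, -67.2 kcal/mol, is lower than that for the difluoromethyl member, -63.2 kcal/mol.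

Does the C4-H1 distance at the transition state go along with the barrier?

In this pair the lower barrier in electronic energy above the complex of the two partners at ωB97M-V/def2-TZVP//B3LYP-D3(BJ)/def2-SVP in the gas phase goes with the longer C4-H1 distance at the transition state.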